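Bonds to make and break, with the labels on the atoms: `CC[C:1](=[O:2])[N-:4][N+:9]#[C:7]c1ccccc1>>CC[c:1]1[o:2][c:7](-c2ccccc2)[n:9][n:4]1`.

As drawn, from left to right, this step is a ring closure of an N-acyl nitrile imine to a 1,3,4-oxadiazole.

The new bond is C7-O2, and it is the one bond on the product side joining two atoms that were apart in the reactant. Nothing breaks outright; every other change here is a change of bond multiplicity. Note to self: keep those two things apart when reading the drawing.

Left side: a single open-chain molecule, neutral overall, but drawn with two formal charges on neighbouring atoms. N4 carries the minus charge and N9 the plus charge. The chain runs from a carbonyl group, C1 double-bonded to O2, through N4 and N9 to C7, which is triple-bonded to N9. C1 carries an ethyl group and C7 a phenyl group.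

Right side: a single molecule again, with no formal charges, built on a five-membered ring of two carbons, two nitrogens and one oxygen. Closing C7-O2 puts O2 between C1 and C7 as the ring oxygen. Written with localised double bonds, the ring has these changes: C1-O2 drops to a single bond, N4-C1 rises to a double bond, and C7-N9 goes from triple to double. The minus charge on N4 and the plus charge on N9 are gone.

The two reaction energies told here are taken between the reactant and the product, each at its lowest located minimum, as the product side's energy less the reactant side's; the class is one in which one molecule becomes another; a single level serves throughout, B3LYP-D3(BJ)/def2-SVP in the gas phase, for geometries and harmonic frequencies too; free energies are for ideal gases at 298.15 K, each species at 1 atm.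

A correction of +4.6 kcal/mol leads from this step's reaction energy of -32.1 kcal/mol in electronic energy to -27.5 kcal/mol in free energy.

The correction splits into +1.0 kcal/mol from zero-point energy and thermal enthalpy and +3.6 kcal/mol from the entropy term.

Across all classes, over 14,077 computed steps in which one molecule becomes another (none larger than 26 non-hydrogen atoms), the corrections centre on a median of 0.0 kcal/mol, with four in five between -1.7 kcal/mol and +2.8 kcal/mol; where no class is known, nothing is added to the electronic reaction energy; keep a margin of 2.8 kcal/mol.

In this one class 134 steps are counted: median correction +3.7 kcal/mol, four fifths of them between +3.3 kcal/mol and +4.4 kcal/mol; this step's own correction lies over that range.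

To estimate the reaction energy in free energy of a further step of this class, add 3.7 kcal/mol to its electronic reaction energy and allow 0.7 kcal/mol, that range's farthest reach from its median; a margin here is on the correction alone, not on the reaction energy's own accuracy.

This step by the coarser rule: -32.1 kcal/mol unchanged, against -27.5 kcal/mol from the calculation, a gap of 4.6 kcal/mol, outside that rule's margin of 2.8 kcal/mol.

Worked with the class's median, -32.1 kcal/mol plus 3.7 kcal/mol comes to -28.4 kcal/mol, 0.9 kcal/mol from the computed -27.5 kcal/mol, outside the class's margin of 0.7 kcal/mol; the nearer estimate is the class's. On the same geometries the more reliable ωB97M-V/def2-TZVP gives this step an electronic reaction energy of -41.3 kcal/mol.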